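`CO[C:1](C)=[C:7]=O.FC(F)C[CH:5]=[O:6]`

On C1 of the ketene `CO[C:1](C)=[C:7]=O` sit a methoxy group and a methyl group, and a double bond joins C1 to C7. C7 is the central ketene carbon, and it carries a doubly bonded oxygen of its own. The partner is the aldehyde `FC(F)C[CH:5]=[O:6]`, where C5 is the carbonyl carbon and O6 the carbonyl oxygen. C5 bears one hydrogen and a methylene group, and next to that methylene stands a carbon with two fluorines and one hydrogen. When the two molecules react, they join at two places: C1-C5 forms between the substituted ketene end and the carbonyl carbon, and C7-O6 forms between the central ketene carbon and the carbonyl oxygen. C1-C7 drops to a single bond, and C5-O6 drops to a single bond. The product `CO[C@@:1]1(C)[C:7](=O)[O:6][C@H:5]1CC(F)F` has a new four-membered ring of three carbons and one oxygen. C1 and C5 are now saturated ring carbons, each drawn as a stereocentre, O6 is a ring oxygen, and C7 is the carbonyl carbon of a cyclic ester.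
For this reaction's class there is a card (the numbers of one class's reactions, counted together), made from 43 reactions that we computed ourselves; as drawn, each is a [2+2] cycloaddition of a ketene with a carbonyl compound to a beta-lactone; without exception they pair dichloroketene, or a ketene with a methyl group and a further group on its end carbon, with an aliphatic aldehyde. Measured from the separated molecules, every barrier here is an electronic energy at ωB97M-V/def2-TZVP//B3LYP-D3(BJ)/def2-SVP in the gas phase. From 14.8 kcal/mol to 26.1 kcal/mol run the middle eight tenths of the card's barriers; the median of all is 20.5 kcal/mol. On its own members, one left out at a time, the card's estimate errs by 3.4 kcal/mol on the mean and stays within two kcal/mol for 37% of them. Without this reaction in the count the card's median, its estimate, is 20.5 kcal/mol. This reaction's calculated barrier is 19.6 kcal/mol. This barrier lies inside the span in which eight of ten of the card's barriers lie. The estimate stands 0.9 kcal/mol too high, which is smaller than the 3.4 kcal/mol that the card errs by on the mean. At the saddle point, C1-C5: between 2.11 Å and 2.60 Å in eight of ten of the card's reactions, 2.39 Å by the card's estimate, 2.56 Å in the calculation; C7-O6: between 1.58 Å and 2.08 Å in eight of ten of the card's reactions, 1.86 Å by the card's estimate, 1.60 Å in the calculation.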